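Question: for the ring closure `CC(C[CH:6](C)C)[C:1](=O)[OH:9]>>CC1C[C:6](C)(C)[C:1]1=O.[OH2:9]`, how high is the barrier at each of three levels of theory when all energies are taken on structures optimised at a single level?

Start with the groups around the reacting atoms in `CC(C[CH:6](C)C)[C:1](=O)[OH:9]`. C1 is the carbon of the carboxylic acid group: it carries a doubly bonded oxygen, the hydroxyl oxygen O9, and a carbon that bears a methyl group. From that carbon a methylene group leads on to C6. C6 carries two methyl groups and the hydrogen H6. Between C1 and C6 there are thus two carbon atoms, so joining the two ends gives the four-membered ring drawn in the ketone `CC1CC(C)(C)C1=O`. The other product is water, `[OH2:9]`.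

Four bonds change in this one step. C6-C1 forms and O9-H6 forms; C6-H6 breaks and C1-O9 breaks. The hydroxyl group leaves the acid carbon and takes with it the hydrogen of the carbon that attacks. At the saddle point the reacting atoms C1, C6, H6 and O9 form a ring of four atoms.

The saddle point and the minima on both sides of it were optimised at B3LYP-D3(BJ)/def2-SVP in the gas phase; every other level is a single point on those structures. What is open is this: what does each level give for the barrier, what for the reaction energy, and by how much does each of the other two levels shift the barrier against the level of the geometries?

The convention comes before any energy: barriers are counted from the minimum at the reactant end of the path; unless something else is named they are given in electronic energy, in the gas phase, at B3LYP-D3(BJ)/def2-SVP.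

For the barriers, the barrier in electronic energy above the minimum at the reactant end of the path in the gas phase, always with the saddle point and the minima on both sides as optimised at B3LYP-D3(BJ)/def2-SVP, comes to 87.4 kcal/mol at B3LYP-D3(BJ)/def2-SVP, 88.4 kcal/mol at B3LYP/def2-SVP and 89.1 kcal/mol at ωB97M-V/def2-TZVP.

Now the reaction energies. With the geometry's own level the calculation finds a 31.0 kcal/mol reaction energy in electronic energy between the minima at the two ends of the path at B3LYP-D3(BJ)/def2-SVP in the gas phase. The same functional and basis set taken as a single point yield a 30.5 kcal/mol reaction energy in electronic energy between the minima at the two ends of the path at B3LYP/def2-SVP//B3LYP-D3(BJ)/def2-SVP in the gas phase. The third level yields a 27.7 kcal/mol reaction energy in electronic energy between the minima at the two ends of the path at ωB97M-V/def2-TZVP//B3LYP-D3(BJ)/def2-SVP in the gas phase.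

Then the shifts of the barrier, in the same order of levels. Going from B3LYP-D3(BJ)/def2-SVP to B3LYP/def2-SVP//B3LYP-D3(BJ)/def2-SVP, in electronic energy in the gas phase, raises the barrier, counted from the minimum at the reactant end of the path, by 1.1 kcal/mol. Going from B3LYP-D3(BJ)/def2-SVP to ωB97M-V/def2-TZVP//B3LYP-D3(BJ)/def2-SVP, in electronic energy in the gas phase, raises the barrier, counted from the minimum at the reactant end of the path, by 1.7 kcal/mol.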